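`O=[C:6]=[C:3](O)[CH:1]=[CH2:2]`

Which bonds have to be made and broken among C1, C2, C3 and C6 in `O=[C:6]=[C:3](O)[CH:1]=[CH2:2]>>O=[C:6]1[C:3](O)=[CH:1][CH2:2]1`? In this step, as in every member of its class, a carbon-carbon bond forms, a carbon-carbon single bond becomes a double bond and two carbon-carbon double bonds become single bonds; the members are steps that start from one molecule, all from a public data set and recomputed here. The class takes in which changing bonds share an atom and leaves out all else in a structure; in size the members go up to 10 non-hydrogen atoms.

What are you looking at on the left? A ketene: its central carbon, C6, is double-bonded to an oxygen and to C3. C3 carries a hydroxyl group and is joined by a single bond to C1. C1 bears one hydrogen and is double-bonded to C2, a terminal methylene carbon. You can read the four carbons as an open chain, C6, C3, C1, C2, with a vinyl group on the ketene carbon C3. Which bond is new? C2-C6 forms, joining the two ends of that chain. And the bonds along the chain? C3-C6 drops to a single bond, C3-C1 rises to a double bond, and C1-C2 drops to a single bond. What stands on the right? A four-membered carbon ring, a cyclobutenone: C6 is its carbonyl carbon, C3 bears the hydroxyl group at the ring double bond to C1, and C2 is its methylene carbon. And at the saddle point? There the reacting atoms form a ring of four atoms.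

The two barriers told here count from the minimum at the reactant end of the path; in this class one molecule passes through the saddle point; all at B3LYP-D3(BJ)/def2-SVP in the gas phase, the geometries and harmonic frequencies too. At absolute zero the vibrations still hold energy, the zero-point energy; its change up to the saddle point corrects the electronic barrier. For this step the calculation gives 20.0 kcal/mol in electronic energy and 19.5 kcal/mol with zero-point energy: its correction is -0.5 kcal/mol. In the 344 steps counted for this class the median correction is -1.3 kcal/mol, four in five from -1.8 kcal/mol to -0.8 kcal/mol; this step's correction lies over that range. With 1.3 kcal/mol taken off, the electronic barrier met the barrier with zero-point energy within 0.5 kcal/mol in at least four of five counted steps; the same serves for a further step of the class. For this step the median correction gives 18.7 kcal/mol, the computed barrier 19.5 kcal/mol: a gap of 0.8 kcal/mol, outside the margin.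

How often such an estimate holds was counted on some computed cases of the class; for further cases it may hold less often.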